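Start with what hangs on the reacting atoms in `Clc1ccc(/[C:2]([CH3:1])=[CH:7]/[CH:4]=[O:5])cc1>>Clc1ccc([C:2](=[CH2:1])/[CH:7]=[CH:4]\[OH:5])cc1`: C1 is a methyl carbon bonded to C2, C2 also bears a para-chlorophenyl ring, and O5 is the oxygen of an aldehyde group at C4. As drawn, from left to right, this step is a [1,5] sigmatropic shift of hydrogen from a methyl group, cis to the carbonyl group, to the oxygen of an enone or enal, giving a dienol.

On the left stands the enal. C2 and C7 share a double bond, C7 carries one hydrogen and is joined to C4, and C4 carries one hydrogen and its double bond to O5. C1 has three hydrogens, H1 among them. On the right stands the dienol. H1 passes from C1 to O5: the H1-C1 bond breaks and the H1-O5 bond is new. C1 ends up as a methylene end with two hydrogens, and C1-C2 rises to a double bond. C2-C7 drops to a single bond. C7-C4 rises to a double bond, and C4-O5 drops to a single bond, which leaves a hydroxyl group on C4. In the dienol as drawn, C2 and O5 lie cis across C7-C4.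

The geometries come from B3LYP-D3(BJ)/def2-SVP and stay the same at both levels; the energies are electronic, in the gas phase; by reaction energy is meant the difference between the reactant and the product, each at its lowest located minimum. This step's reaction energy is 5.8 kcal/mol at M06-2X/def2-TZVP and 7.5 kcal/mol at ωB97M-V/def2-TZVP: the reaction energy shifts by +1.7 kcal/mol. Within the class, over 153 counted steps, shifts run from +1.5 kcal/mol to +2.0 kcal/mol in eight cases of ten, with a median of +1.8 kcal/mol; among those counted, this step lies inside that span. On a further step of the class, add 1.8 kcal/mol to its reaction energy at M06-2X/def2-TZVP to estimate the one at ωB97M-V/def2-TZVP, allowing 0.3 kcal/mol, as far as that span reaches from the median; what the margin covers is the shift's spread among the counted steps, not the error of either level. Applied to this step, the rule turns 5.8 kcal/mol into 7.6 kcal/mol (plus 1.8 kcal/mol), where ωB97M-V/def2-TZVP gives 7.5 kcal/mol; the difference, 0.1 kcal/mol, is inside the margin.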